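The step as drawn is `C=C(N)[N+:3](N)([O-:9])[CH3:6]>>C=C(N)[N:3](N)[O:9][CH3:6]`. A class here gathers steps in which the same bonds change; in this step a carbon-oxygen bond forms and a carbon-nitrogen bond breaks; its fellow members are steps that start from one molecule, from a public data set, recomputed here. The class takes in which changing bonds share an atom and leaves out all else in a structure; in size the members go up to 10 non-hydrogen atoms. N3, the reacting nitrogen, bears four groups as drawn: the methyl group of C6, the oxygen O9, an amino group, and a vinyl carbon that carries a second amino group and ends in a methylene. N3 has a formal positive charge. O9 is bonded to N3 alone and has a formal negative charge, and the molecule as a whole is neutral. C6 is a methyl carbon whose single bond to a non-hydrogen atom runs to N3, and O9 has no bond to carbon in the reactant. Two bonds change: C6-N3 breaks and C6-O9 forms. C6 is the atom that both changing bonds share, and N3 and O9 are directly bonded neighbours, so the methyl group passes between adjacent atoms. In the product, the new C6-O9 bond makes O9 the oxygen of a methoxy group, and N3 is a neutral nitrogen with three groups: that methoxy oxygen, the amino group and the vinyl carbon. On geometries from B3LYP-D3(BJ)/def2-SVP throughout: electronic energies in the gas phase, with barriers from the minimum at the reactant end of the path. Between B3LYP-D3(BJ)/def2-SVP and ωB97M-V/def2-TZVP this step's barrier moves by +2.1 kcal/mol: from 59.0 kcal/mol to 61.1 kcal/mol. That move has a median of +0.6 kcal/mol in its class (145 steps computed alike) and runs from -2.4 kcal/mol to +2.8 kcal/mol in eight of ten: this step lies inside that span. Here the allowance outweighs the class's median move, +0.6 kcal/mol; what carries over to a next step computed alike is the barrier at B3LYP-D3(BJ)/def2-SVP plus the class's median, with an allowance of 3.0 kcal/mol, as an estimate of the barrier at ωB97M-V/def2-TZVP: of the steps counted, eight of ten or more bear that out. With nothing added this step's barriers at B3LYP-D3(BJ)/def2-SVP and at ωB97M-V/def2-TZVP lie 2.1 kcal/mol apart; once the median is added the distance is 1.5 kcal/mol (the sum: 59.6 kcal/mol): within the allowance. This step belongs to the 145 steps counted.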